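`COC(=O)[C:9](C)=[N+:7]=[N-:6].FC[C:3]#[CH:1]`

Look at the ring of five atoms in which the bonds change: C9, N7, N6, C1 and C3. Here is the step as drawn: `COC(=O)[C:9](C)=[N+:7]=[N-:6].FC[C:3]#[CH:1]>>COC(=O)[C@@:9]1(C)[N:7]=[N:6][CH:1]=[C:3]1CF`. As drawn, from left to right, this step is a 1,3-dipolar cycloaddition of a diazo compound to an alkyne.

Read the structures with me. C9 carries the ester group and a methyl group and is bonded to N7, and N6 is the terminal nitrogen of the chain. C3 carries the fluoromethyl group, and C1 is the alkyne carbon with the hydrogen. Two bonds form, C9-C3 and N6-C1. C9-N7 drops to a single bond, and the triple bond C3-C1 drops to a double bond.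

Now a question for you: what is the barrier of this step? One saddle point can be quoted as several numbers, all of them correct. Which number belongs to which kind of energy, and which to which level of theory? Let us fix a convention. Energies are given in electronic energy at ωB97M-V/def2-TZVP//B3LYP-D3(BJ)/def2-SVP in the gas phase and a barrier is counted from the separated molecules, unless something else is named.

How high is the saddle point, then? The calculation gives a barrier that comes to 16.1 kcal/mol above the separated molecules, in electronic energy at ωB97M-V/def2-TZVP//B3LYP-D3(BJ)/def2-SVP in the gas phase. Now walk through the kinds of energy, one at a time, and note each value as we go. Next in line stands a barrier that comes to 17.1 kcal/mol above the separated molecules, in electronic energy with zero-point energy at ωB97M-V/def2-TZVP//B3LYP-D3(BJ)/def2-SVP in the gas phase. Then you meet a barrier that comes to 16.5 kcal/mol above the separated molecules, in enthalpy at ωB97M-V/def2-TZVP//B3LYP-D3(BJ)/def2-SVP in the gas phase. And free energy? Here the calculation has a barrier that comes to 30.1 kcal/mol above the separated molecules, in free energy (harmonic, 1 atm) at ωB97M-V/def2-TZVP//B3LYP-D3(BJ)/def2-SVP in the gas phase.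

What do we do with the low modes? The treatment after Grimme gives each vibration an entropy between that of a harmonic oscillator and that of a free rotor, closer to the rotor the softer the vibration, while zero-point energy and enthalpy stay harmonic. Your barrier then is a barrier that comes to 30.4 kcal/mol above the separated molecules, in free energy (low modes after Grimme, 1 atm) at ωB97M-V/def2-TZVP//B3LYP-D3(BJ)/def2-SVP in the gas phase.

What about the standard state? In the harmonic treatment you get a barrier that comes to 28.2 kcal/mol above the separated molecules, in free energy (harmonic, 1 M) at ωB97M-V/def2-TZVP//B3LYP-D3(BJ)/def2-SVP in the gas phase. With the low modes treated as just described, you get a barrier that comes to 28.5 kcal/mol above the separated molecules, in free energy (low modes after Grimme, 1 M) at ωB97M-V/def2-TZVP//B3LYP-D3(BJ)/def2-SVP in the gas phase.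

Now leave the kinds of energy and turn to the level of theory, on the same geometries. With the saddle point and the minima on both sides kept as optimised at B3LYP-D3(BJ)/def2-SVP, the barrier in electronic energy above the separated molecules in the gas phase comes to 11.9 kcal/mol at B3LYP-D3(BJ)/def2-SVP, 15.7 kcal/mol at M06-2X/6-311+G(d,p), 11.3 kcal/mol at PBE0-D3(BJ)/def2-SVP, 15.2 kcal/mol at ωB97X-D/def2-SVP and 16.1 kcal/mol at ωB97M-V/def2-TZVP. How does each level stand against the one that made the geometries? From B3LYP-D3(BJ)/def2-SVP to M06-2X/6-311+G(d,p)//B3LYP-D3(BJ)/def2-SVP the barrier, counted from the separated molecules, rises by 3.8 kcal/mol; both barriers are in electronic energy in the gas phase. For the next one, from B3LYP-D3(BJ)/def2-SVP to ωB97X-D/def2-SVP//B3LYP-D3(BJ)/def2-SVP the barrier, counted from the separated molecules, rises by 3.3 kcal/mol; both barriers are in electronic energy in the gas phase. And for the last, from B3LYP-D3(BJ)/def2-SVP to PBE0-D3(BJ)/def2-SVP//B3LYP-D3(BJ)/def2-SVP the barrier, counted from the separated molecules, moves by 0.6 kcal/mol: the two values count as about the same; both barriers are in electronic energy in the gas phase.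

Where does the step lead? The step carries a -40.8 kcal/mol reaction energy between the minima at the two ends of the path, in electronic energy at B3LYP-D3(BJ)/def2-SVP in the gas phase. It also shows a -45.3 kcal/mol reaction energy between the minima at the two ends of the path, in electronic energy at ωB97M-V/def2-TZVP//B3LYP-D3(BJ)/def2-SVP in the gas phase.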